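What sits at the reacting atoms as drawn? The left side holds two molecules. Acetonitrile oxide, `C[C:3]#[N+:6][O-:2]`, carries a methyl group on C3 and has the chain C3, N6, O2, with a formal positive charge on N6 and a formal negative charge on O2. The quinone `CC(=O)C1=CC(=O)[CH:1]=[CH:7]C1=O` has a ring double bond between C1 and C7; each of these two carbons bears one hydrogen and stands next to a ring carbonyl group. The acetyl group sits on the ring carbon directly beyond the carbonyl group next to C7. The right side holds one molecule, `CC(=O)C1=CC(=O)[C@@H:1]2[O:2][N:6]=[C:3](C)[C@@H:7]2C1=O`.

As drawn, from left to right, this step is a 1,3-dipolar cycloaddition of a nitrile oxide to an alkene.

Which bonds are new on the product side? Two bonds form: C3-C7 joins the methyl-bearing carbon to the ring carbon on the acetyl side of the quinone, and O2-C1 joins the oxygen to the other carbon of the former ring double bond.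

What has gone from the left side? The drawing shows no bond lost entirely. C1-C7 drops to a single bond. C3-N6, a triple bond on the left, is a double bond on the right. The formal charges on N6 and O2 are absent from the product as drawn.

What ring results? The atoms O2, N6, C3, C7 and C1 make up a new ring of five atoms, and it shares C1-C7 with the six-membered carbon ring. C1 and C7 are both drawn with a defined configuration in the product.

Each reaction energy is the difference between the separate, relaxed molecules of the two sides: what the product side has, less what the reactant side has; throughout this class two molecules become one; the level is B3LYP-D3(BJ)/def2-SVP in the gas phase, for geometries and harmonic frequencies too; each species counts as an ideal gas at 1 atm, 298.15 K.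

This step's reaction energy: -34.2 kcal/mol in electronic energy, -18.0 kcal/mol in free energy; the correction is +16.2 kcal/mol.

Two molecules end as one, so free motion has turned into vibration: the entropy term alone comes to +13.9 kcal/mol; zero-point energy and thermal enthalpy make up the other +2.3 kcal/mol of the correction.

Over 22,021 computed steps of every class in which two molecules become one (up to 28 non-hydrogen atoms), +18.1 kcal/mol is the median correction, and from +16.1 kcal/mol to +19.7 kcal/mol lie four in five; where no class is known, add 18.1 kcal/mol to the electronic reaction energy and keep a margin of 2.0 kcal/mol. The margin is too narrow for some kinds of joining, though, whose correction is only about 15 kcal/mol.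

In this class by itself 1,539 steps are counted: a median correction of +17.3 kcal/mol, with four in five from +15.4 kcal/mol to +18.5 kcal/mol; this step's own correction lies inside that range.

Knowing the class sharpens the estimate: add 17.3 kcal/mol to the electronic reaction energy of a further step to reach the one in free energy, margin 1.9 kcal/mol (how far that range reaches from its median); both margins are on the correction between the two kinds of energy, neither on the level's own error.

This step by the coarser rule: -16.1 kcal/mol, against -18.0 kcal/mol from the calculation, a gap of 1.9 kcal/mol, inside that rule's margin of 2.0 kcal/mol.

With the class known, -34.2 kcal/mol plus 17.3 kcal/mol comes to -16.9 kcal/mol, which leaves 1.1 kcal/mol to the computed -18.0 kcal/mol, inside the class's margin of 1.9 kcal/mol; the nearer estimate is the class's. B3LYP-D3(BJ)/def2-SVP puts this step's electronic reaction energy too high: on the same geometries ωB97M-V/def2-TZVP gives -41.8 kcal/mol.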